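In `C[C:8]1=[C:4](Oc2ccccc2)[CH2:1][C:2](=O)[O:7][CH2:5]1>>C[C:8]([C:4](Oc1ccccc1)=[CH2:1])=[CH2:5].O=[C:2]=[O:7]`, the bonds to be broken are two, C1-C2 and C5-O7, and the bonds to be made are the second bonds of three double bonds, at C1-C4, C8-C5 and O7-C2. The reactant `C[C:8]1=[C:4](Oc2ccccc2)[CH2:1][C:2](=O)[O:7][CH2:5]1` is a cyclic ester whose ring has six members, running C8, C4, C1, C2, O7, C5 and back to C8. C8 and C4 share the one carbon-carbon double bond of that ring. C8 also bears a methyl group, and C4 bears a phenoxy group through its ether oxygen. C1 is a methylene carbon bonded to C4 and to the carbonyl carbon C2; C5 is a methylene carbon bonded to C8 and to the ring oxygen O7.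

Cut C1-C2 and C5-O7 and the ring falls into two fragments. One holds C2, O7 and the carbonyl oxygen, three atoms in all, and it leaves as carbon dioxide: O7-C2 rises to a double bond, and the carbonyl oxygen keeps the double bond to C2 that it already has. The other fragment is the chain of four carbons C1, C4, C8 and C5. In this chain, C1-C4 rises to a double bond and C8-C5 rises to a double bond, while C4-C8 drops to a single bond. The chain is the diene `[CH2:5]=[C:8](C)[C:4](=[CH2:1])Oc1ccccc1`, with methylene ends at C1 and C5, the phenoxy group on C4 and the methyl group on C8. Neither of these two groups changes any bond in the step, and every bond that does change lies in the six-membered ring of the reactant. What remains to be found is the height of the barrier between this ring and the two products.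

No structure was relaxed in a solvent: each number there rests on single points at the gas-phase geometries and is set against the gas phase; energies are electronic, at B3LYP-D3(BJ)/def2-SVP, the barrier counted from the minimum at the reactant end of the path; 0.5 kcal/mol or less counts as about the same. The calculation gives a barrier of 32.4 kcal/mol in the gas phase. For acetonitrile, the conductor-like model lowers the barrier by 3.3 kcal/mol; SMD lowers it by 2.0 kcal/mol. For toluene, the conductor-like model lowers the barrier by 1.7 kcal/mol; SMD lowers it by 0.6 kcal/mol. In the conductor-like model the barrier comes out 1.6 kcal/mol lower in acetonitrile than in toluene. By charge is meant the IAO charge. The labelled atoms are the six ring atoms of the reactant as drawn, C1, C2, C4, C5, C8 and O7, at which C1-C2 and C5-O7 break, C1-C4, C8-C5 and O7-C2 rise to double bonds, and C4-C8 drops to a single bond. Signs aside, the labelled atoms bear 0.36 e more charge at the transition state than at the reactant end of the path. Take 100 steps computed alike whose labelled atoms bear over 0.10 e more charge, signs aside, at the transition state: acetonitrile in the conductor-like model lowers the barrier in 62 of them, leaves it about the same in 21 and raises it in 17; this step is among the 62 with the lower barrier; in SMD acetonitrile lowers this step's barrier.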